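Two bonds have to be made in `CC[C:5](C)=[N+:8]=[N-:6].FC(F)(F)[C:4]#[CH:2]>>CC[C@:5]1(C)[N:8]=[N:6][C:4](C(F)(F)F)=[CH:2]1`: C5-C2 and N6-C4. No bond is lost outright in the drawing; C5-N8 drops to a single bond and C2-C4 goes from a triple to a double bond. The partners are the diazo compound `CC[C:5](C)=[N+:8]=[N-:6]` and the terminal alkyne `[CH:2]#[C:4]C(F)(F)F`. In the diazo compound, C5 carries an ethyl group and a methyl group and is joined by a double bond to N8, which bears the formal positive charge; N8 is joined in turn to the terminal nitrogen N6, which bears the formal negative charge. The atoms C5, N8 and N6 thus form a chain, and its two ends are the atoms that take up the new bonds. In the alkyne, C4 carries the trifluoromethyl group, C2 carries the hydrogen, and a triple bond joins them.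

Which end of the chain meets which end of the alkyne? The product `CC[C@@:5]1(C)[CH:2]=[C:4](C(F)(F)F)[N:6]=[N:8]1` settles that as drawn: C5 is bound to C2, the carbon with the hydrogen, and N6 is bound to C4, the carbon with the trifluoromethyl group. Reading round the product, the ring atoms run C5, N8, N6, C4, C2 and back to C5, so the ring has five members, and the formal charges of the chain are gone. The ring holds two double bonds as drawn, one between the two nitrogens and one between C2 and C4. C5 ends with four single bonds, to the ethyl group, the methyl group, N8 and C2, and it is a stereocentre in the drawing. At the saddle point the reacting atoms form a ring of five atoms.

No structure was relaxed in a solvent: each number there rests on single points at the gas-phase geometries and is set against the gas phase; energies are electronic, at B3LYP-D3(BJ)/def2-SVP, the barrier counted from the complex of the two partners; 0.5 kcal/mol or less counts as about the same. The calculation finds a barrier of 8.5 kcal/mol in the gas phase for this step. C2 keeps its hydrogen in the product, and C4 keeps its trifluoromethyl group. Acetonitrile lowers the barrier by 0.6 kcal/mol in the conductor-like model and lowers it by 0.9 kcal/mol in SMD. Toluene lowers the barrier by 0.4 kcal/mol in the conductor-like model and lowers it by 0.5 kcal/mol in SMD: both count as about the same as in the gas phase. The ethyl and methyl groups stay attached to C5 from reactant to product. Between the two solvents in the conductor-like model the barrier differs by 0.2 kcal/mol, which counts as about the same. By charge is meant the IAO charge. The labelled atoms are, as drawn, the diazo carbon C5, the nitrogens N8 and N6, and the alkyne carbons C4 and C2; C5-C2 and N6-C4 form at them, C5-N8 drops to a single bond and C2-C4 goes from a triple to a double bond. The labelled atoms bear about as much charge, whatever its sign, at the transition state as at the reactant end of the path. Take 100 steps computed alike whose labelled atoms bear about as much charge, signs aside, at the transition state: acetonitrile in the conductor-like model lowers the barrier in 51 of them, leaves it about the same in 33 and raises it in 16; this step is among the 51 with the lower barrier; in SMD acetonitrile lowers this step's barrier.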